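The forecaster's first thought on seeing `C[C:3]1([CH:7]=[O:6])C[CH2:1]1` was that the aldehyde group should leave as carbon monoxide in a single cyclic event. I follow that thought through. What is drawn is plain enough. C7 carries H7 and O6 and hangs on the ring carbon C3. C1 is the ring neighbour of C3 and carries H1. In the products, `[C-:7]#[O+:6]`, `C[C:3]1=[CH:1]C1` and `[H][H]`, H7 and H1 are joined to each other. So C3-C7 breaks, C7-H7 breaks, C1-H1 breaks, and H1-H7 forms. C3-C1 gains double-bond character inside the small ring, and C7-O6 rises from a double to a triple bond.

Now the reasoning toward the guesses. The forecaster argued that nothing on the skeleton would help the event along. It thought the methyl group on C3 would only look on. It reasoned that joining two hydrogens from different carbons while cutting a carbon-carbon bond should be costly in itself. It also expected the remaining ring to be much poorer in energy terms once it holds a double bond, so that the saddle point should already carry a good part of that cost. From there the forecaster concluded that the barrier would be very high. The forecaster inferred that the transition state should lie late. It pictured H1-H7 as close to its final length, and it pictured C3-C7 as stretched beyond ordinary bonding distance.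

I commit to that and turn to the calculation. Geometry comes before energy. I start with the new bond between the hydrogens. The optimised saddle point has H1-H7 measuring 0.87 Å at the transition state, against H1-H7 measuring 0.76 Å at the product end of the path. The blind forecast of 0.95 Å for H1-H7 at the transition state is 0.08 Å longer than the calculated value and counts as a hit.

Next bond: the link from the ring to the carbonyl carbon. It starts as C3-C7 measuring 1.49 Å at the reactant end of the path, and the saddle point shows C3-C7 measuring 2.09 Å at the transition state. For this distance, the forecast of 2.15 Å for C3-C7 is 0.06 Å longer than the calculated value and counts as a hit.

I need a measure of how far each bond has come. A word on the convention: the bond orders are of Wiberg's kind, in the IAO basis and the charges are IAO charges, at B3LYP-D3(BJ)/def2-SVP. At the saddle point I find a bond order of 0.67 for H1-H7 at the transition state and a bond order of 0.36 for C3-C7. The two carbon-hydrogen bonds show a bond order of 0.19 for C7-H7 and a bond order of 0.26 for C1-H1. Over the whole set, the four forming and breaking bonds have made 71% of their change in bond order on average. Also, along the path the bonds change in one stage. Where does that place the saddle point? The blind forecast that the transition state would be late holds: the saddle point is late.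

Only the height is left. The convention for it: barriers are counted from the minimum at the reactant end of the path; unless something else is named they are given in electronic energy, in the gas phase, at ωB97M-V/def2-TZVP//B3LYP-D3(BJ)/def2-SVP. The end point of the path comes with a reaction energy in electronic energy between the minima at the two ends of the path at ωB97M-V/def2-TZVP//B3LYP-D3(BJ)/def2-SVP in the gas phase that comes to 63.4 kcal/mol. The climb itself comes out as a 95.3 kcal/mol barrier in electronic energy above the minimum at the reactant end of the path at ωB97M-V/def2-TZVP//B3LYP-D3(BJ)/def2-SVP in the gas phase. On the height, the blind forecast of 80.0 kcal/mol for the barrier in electronic energy above the minimum at the reactant end of the path at ωB97M-V/def2-TZVP//B3LYP-D3(BJ)/def2-SVP in the gas phase lies 15.3 kcal/mol under the calculated value.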